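`C[C:3]1(C)[O:1][CH:4]=[C:8]1C(=O)C(F)(F)F>>C[C:3](C)=[C:8](C(=O)C(F)(F)F)[CH:4]=[O:1]`

`COC(=O)[C:8]1=[CH:4][O:1][C:3]1(C)C>>COC(=O)[C:8]([CH:4]=[O:1])=[C:3](C)C`

The pair shown is made of two reactions of a single class: from left to right as drawn, a four-electron ring opening of a 2H-oxete each time.

Single change between the two structures: the group on C8, trifluoroacetyl in the trifluoroacetyl member and methoxycarbonyl in the methoxycarbonyl member. In the trifluoroacetyl member the carbonyl carbon on C8 carries a trifluoromethyl group; in the methoxycarbonyl member it carries a methoxy group. Left-hand side of each reaction: a four-membered ring with one oxygen atom in it. Ring atoms in order, to keep them straight: O1, C3, C8, C4, with two methyl groups on C3. Right-hand side of each reaction: an open-chain aldehyde with no ring, C4 being the aldehyde carbon. Bond changes, for both members: O1-C3 breaks and is gone from the right-hand side. C8-C3 rises to a double bond. O1-C4 rises to a double bond. C4-C8 drops to a single bond. Where the changed group sits: directly on C8 on both sides, on an atom whose bonds change, with C3 and C4 as the neighbours of that atom in the left-hand ring and in the right-hand chain alike.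

Both reaction energies are defined alike: the difference between the reactant and the product, each at its lowest located minimum, with the left-hand side subtracted; the four reaction energies are electronic energies, computed at B3LYP-D3(BJ)/def2-SVP; lower means more negative or less positive, and a lower member is named only where the two differ by more than 1.0 kcal/mol; the same structures, those optimised in the gas phase, are used in both media. The reaction energies in the gas phase are -13.3 kcal/mol (the trifluoroacetyl member) and -18.7 kcal/mol (the methoxycarbonyl member): the methoxycarbonyl member is lower in reaction energy by 5.4 kcal/mol. The trifluoroacetyl member's reaction energy in a conductor-like polarizable continuum model of acetonitrile amounts to -13.4 kcal/mol, the methoxycarbonyl member's to -18.9 kcal/mol, so that the methoxycarbonyl member lies 5.5 kcal/mol lower. The methoxycarbonyl member's reaction energy less the trifluoroacetyl member's equals the energy of an exchange on paper, in which the methoxycarbonyl member's reaction runs forwards and the trifluoroacetyl member's backwards. Between the gas phase and the conductor-like model of acetonitrile the shifts in reaction energy are -0.1 kcal/mol for the trifluoroacetyl member, -0.2 kcal/mol for the methoxycarbonyl member; that takes the difference from -5.4 kcal/mol to -5.5 kcal/mol: a change of 0.1 kcal/mol. Within the class (368 counted pairs from 264 reactions), a reaction energy shifts by 1.0 kcal/mol in the median, a difference by 0.6 kcal/mol (sizes only); eight in ten differences change by 1.1 kcal/mol at most; of 303 pairs with a lower member in the gas phase, that member is still the lower in the conductor-like model of acetonitrile in 289, the other one in none, and the call is too close in 14; that count includes this pair. For a pair of the class that was not counted, no correction is applied: the difference in the gas phase is taken over in the conductor-like model of acetonitrile, and eight times out of ten that misses by 1.1 kcal/mol or less; the ranking is kept in 289 of 303 ranked pairs; the 0.6 kcal/mol of a difference compares with 1.0 kcal/mol for a reaction energy on its own: larger, though not double; whether the continuum model is right in itself, these counts do not say. In this pair the difference changes by 0.1 kcal/mol, within the rule's 1.1 kcal/mol; and the methoxycarbonyl member keeps the lower reaction energy from the gas phase to the conductor-like model of acetonitrile.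

How often such an estimate holds was counted on some computed cases of the class; for further cases it may hold less often.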